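The bonds to be made and broken are read from the labels of this reaction: `O=S(=O)(c1ccccc1)[CH:5]=[N+:3]=[N-:7].CO[C:6]#[CH:8]>>CO[C:6]1=[CH:8][N:7]=[N:3][C@H:5]1S(=O)(=O)c1ccccc1`.

The step drawn here, read from left to right, is a 1,3-dipolar cycloaddition of a diazo compound to an alkyne.

What does each molecule bring to the reacting atoms? The diazo compound holds the chain C5, N3, N7, with N3 in the middle and N7 at the end. C5 bears one hydrogen and a phenylsulfonyl group, whose sulfur is bound directly to C5 and carries two oxygens and a phenyl ring. The alkyne is a terminal one: C8 bears one hydrogen, and C6 bears a methoxy group, whose oxygen is bound directly to C6.

Which bonds have to be made? Two: C5-C6 and N7-C8. Each joins one end of the diazo chain to one end of the alkyne. No bond in the drawing is broken outright.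

Which bonds keep their atoms and change in the drawing? C5-N3, a double bond on the left, drops to a single bond. C6-C8, a triple bond on the left, drops to a double bond. N3 and N7 are joined by a double bond on both sides of the arrow; what differs there is the formal charge, plus on N3 and minus on N7 on the left, and none on either atom on the right.

Which atoms meet at the saddle point? There the reacting atoms C5, N3, N7, C8 and C6 form a ring of five atoms.

What is new in the product? A five-membered ring of three carbons and two nitrogens. C5 now bears four single bonds, to hydrogen, sulfur, N3 and C6, and is drawn as a stereocentre.

Both barriers count from the separated molecules, at B3LYP-D3(BJ)/def2-SVP in the gas phase, with geometries and harmonic frequencies of that level; in this class two molecules meet at the saddle point.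

Vibrations keep half a quantum each even at absolute zero: the zero-point energy; its change on the way to the saddle point goes into the barrier.

11.0 kcal/mol in electronic energy, 11.8 kcal/mol with zero-point energy: a correction of +0.8 kcal/mol.

227 reactions of the class are counted: their median correction is +0.8 kcal/mol, and four of five run from +0.5 kcal/mol to +1.2 kcal/mol.

For a further reaction of the class: its electronic barrier plus 0.8 kcal/mol, margin 0.4 kcal/mol: enough in at least four of five counted reactions.

11.0 kcal/mol plus 0.8 kcal/mol makes 11.8 kcal/mol; computed: 11.8 kcal/mol; the gap, 0.0 kcal/mol, lies inside the margin.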